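`C[N-:9][N+:8]#[C:7]C(F)(F)F.C[Si](C)(C)O[CH:1]=[CH2:5]`

Two bonds to make, C7-C1 and N9-C5, and none to break outright, in this step: `C[N-:9][N+:8]#[C:7]C(F)(F)F.C[Si](C)(C)O[CH:1]=[CH2:5]>>C[Si](C)(C)O[C@H:1]1[C:7](C(F)(F)F)=[N:8][N:9](C)[CH2:5]1`. Reading the left side: N9 carries the methyl group and a formal negative charge, N8 carries a formal positive charge, and C7 carries the trifluoromethyl group. On the other partner, C1 bears the trimethylsilyloxy group and C5 is the methylene end. C7 is joined to C1 and N9 to C5, so a ring closes; the product ring has five members, C1, C7, N8, N9 and C5. C1-C5 drops to a single bond. C7-N8 is drawn triple on the left and double on the right.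

The step drawn here, read from left to right, is a 1,3-dipolar cycloaddition of a nitrile imine to an alkene.

At the saddle point the reacting atoms form a ring of five atoms. The geometry comes from B3LYP-D3(BJ)/def2-SVP in the gas phase: the saddle point and the minima on both sides were optimised there, and every other level here is a single point on those structures.

So, for my later self, the open questions. How high is this saddle point at each level? How far does each of those barriers lie from the one at the geometry's own level? And what does each level give for the whole step?

The setting, unless another is named: electronic energy, B3LYP-D3(BJ)/def2-SVP, the gas phase, with a barrier measured from the separated molecules. Starting from the geometry's own level, this step costs a 3.7 kcal/mol barrier in electronic energy above the separated molecules at B3LYP-D3(BJ)/def2-SVP in the gas phase. The single points begin with an 11.4 kcal/mol barrier in electronic energy above the separated molecules at B3LYP/6-31G(d)//B3LYP-D3(BJ)/def2-SVP in the gas phase. Next on my list comes a 2.5 kcal/mol barrier in electronic energy above the separated molecules at B3LYP-D3(BJ)/6-31G(d)//B3LYP-D3(BJ)/def2-SVP in the gas phase. Changing both functional and basis set, the last entry is a 9.0 kcal/mol barrier in electronic energy above the separated molecules at ωB97X-D/6-311+G(d,p)//B3LYP-D3(BJ)/def2-SVP in the gas phase.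

Now the whole step, from the two reactants to the ring. The geometry's own level has a -67.1 kcal/mol reaction energy in electronic energy between the separate, relaxed molecules of the two sides at B3LYP-D3(BJ)/def2-SVP in the gas phase. In the same order as the barriers, the single points start with a -61.4 kcal/mol reaction energy in electronic energy between the separate, relaxed molecules of the two sides at B3LYP/6-31G(d)//B3LYP-D3(BJ)/def2-SVP in the gas phase. Then comes a -68.6 kcal/mol reaction energy in electronic energy between the separate, relaxed molecules of the two sides at B3LYP-D3(BJ)/6-31G(d)//B3LYP-D3(BJ)/def2-SVP in the gas phase. The list closes with a -70.8 kcal/mol reaction energy in electronic energy between the separate, relaxed molecules of the two sides at ωB97X-D/6-311+G(d,p)//B3LYP-D3(BJ)/def2-SVP in the gas phase.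

Back to the saddle point, for the shifts against the geometry's own level. Taking the first single point, in electronic energy in the gas phase, the change from B3LYP-D3(BJ)/def2-SVP to B3LYP/6-31G(d)//B3LYP-D3(BJ)/def2-SVP raises the barrier, counted from the separated molecules, by 7.7 kcal/mol. For the second, in electronic energy in the gas phase, the change from B3LYP-D3(BJ)/def2-SVP to B3LYP-D3(BJ)/6-31G(d)//B3LYP-D3(BJ)/def2-SVP lowers the barrier, counted from the separated molecules, by 1.2 kcal/mol. And for the third, in electronic energy in the gas phase, the change from B3LYP-D3(BJ)/def2-SVP to ωB97X-D/6-311+G(d,p)//B3LYP-D3(BJ)/def2-SVP raises the barrier, counted from the separated molecules, by 5.3 kcal/mol.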